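The forecaster could see the structures, the bonds that change, the level and the medium. It could see no length, no bond order and no energy of the calculation. The step as drawn is `CC(=O)N(C)[C:9](=[CH2:1])[CH2:3][O:6][C:7](C(F)(F)F)=[NH:4]>>CC(=O)N(C)[C:9]([CH2:1][NH:4][C:7](C(F)(F)F)=[O:6])=[CH2:3]`.

As drawn, from left to right, this step is a [3,3]-sigmatropic rearrangement of an allylic imidate to an amide (the Overman type).

What can be read off the drawing? In the reactant, O6 links C3 to C7, and C7 carries the trifluoromethyl group and a double bond to N4. C9 is joined to C1 by a double bond and to C3 by a single bond. It also carries a nitrogen that bears a methyl group and an acetyl group. N4-C1 forms and O6-C3 breaks. As drawn, C7-O6 rises to a double bond and N4-C7 drops to a single bond. In the same step, C3-C9 rises to a double bond and C9-C1 drops to a single bond.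

What barrier should these groups give? The forecaster reasoned that the trifluoromethyl group on C7 would weaken the oxygen-carbon bond being broken. The forecaster expected the nitrogen on C9 to stabilize the partially charged transition state and to lower the barrier. The forecaster judged the barrier by weighing these two groups against the inherent cost of a neutral thermal rearrangement.

Where on the path should the saddle point lie? The forecaster reasoned that turning an imidate into an amide would release a great deal of energy, and that so strongly exergonic a step should have an early transition state. It expected the breaking oxygen-carbon bond to be only moderately stretched at that point, with the forming nitrogen-carbon bond still long.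

What do the two changing bonds measure at the saddle point? The reacting atoms form a ring of six atoms there, in the chair shape. Take the bond that breaks. The path opens with O6-C3 measuring 1.43 Å at the reactant end of the path. The optimised transition state has O6-C3 measuring 2.06 Å at the transition state, and the forecast of 2.00 Å for O6-C3 is 0.06 Å shorter than the calculated value and counts as a hit.

And the bond that forms? The far end of the path has N4-C1 measuring 1.45 Å at the product end of the path. The saddle point has N4-C1 measuring 2.20 Å at the transition state. The forecast of 2.25 Å for N4-C1 is 0.05 Å longer than the calculated value and counts as a hit.

How far has each bond come? By bond order is meant the Wiberg bond order in the IAO basis, by charge the IAO charge, at B3LYP-D3(BJ)/def2-SVP. The saddle point carries a bond order of 0.32 for N4-C1 at the transition state and a bond order of 0.32 for O6-C3. Around C7 the calculation has a bond order of 1.43 for C7-O6 and a bond order of 1.51 for N4-C7. Around C9 stand a bond order of 1.39 for C3-C9 and a bond order of 1.46 for C9-C1. N4-C1 has made 32% of its change in bond order, and O6-C3 has made 65% of its change in bond order. On average the two forming and breaking bonds stand at 48% of their change in bond order. The path has a single stage, and along the path O6-C3 changes before N4-C1. At the transition state, O6-C3 is further along than N4-C1. The blind forecast that the transition state would be early does not hold: the saddle point is central.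

How high is the barrier? The level is ωB97M-V/def2-TZVP//B3LYP-D3(BJ)/def2-SVP in the gas phase, the energies are given in free energy (harmonic, 1 M) and a barrier is counted from the minimum at the reactant end of the path, unless something else is named. The step as a whole comes with a reaction energy that comes to -17.7 kcal/mol in free energy (harmonic, 1 M) between the minima at the two ends of the path at ωB97M-V/def2-TZVP//B3LYP-D3(BJ)/def2-SVP in the gas phase. The saddle point stands at a barrier of 37.0 kcal/mol in free energy (harmonic, 1 M) above the minimum at the reactant end of the path at ωB97M-V/def2-TZVP//B3LYP-D3(BJ)/def2-SVP in the gas phase. The blind forecast of 26.0 kcal/mol for the barrier in free energy (harmonic, 1 M) above the minimum at the reactant end of the path at ωB97M-V/def2-TZVP//B3LYP-D3(BJ)/def2-SVP in the gas phase lies 11.0 kcal/mol under the calculated value.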